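`[CH:4]#[N+:6][CH2-:3].C[C:7]1=[CH:2]C1>>C[C@@:7]12C[C@@H:2]1[CH2:3][N:6]=[CH:4]2`

`C[C:4]#[N+:6][CH2-:3].C[C:7]1=[CH:2]C1>>C[C:4]1=[N:6][CH2:3][C@H:2]2C[C@@:7]12C`

The two reactions shown share their class: either one, taken from left to right as drawn, is a 1,3-dipolar cycloaddition of a nitrile ylide to an alkene.

Same in both: the left-hand alkene, a cyclopropene with a methyl group on C7 and its ring double bond between C7 and C2. Beside it stands the nitrile ylide, with a methylene end C3 on N6 and a carbon C4 triply bonded to N6. On the right, in the hydrogen member and the methyl member alike, stands a bicyclic imine: a five-membered ring fused to a three-membered ring. New on the right are C4-C7 and C3-C2, two bonds that form, so a ring runs through C7, C2, C3, N6 and C4. C7-C2 drops to a single bond. The ylide's carbon-nitrogen triple bond is gone as well, with a double bond in its place. The one changed group is on C4: a hydrogen atom in the hydrogen member, a methyl group in the methyl member. On either side it sits directly on C4, an atom whose bonds change; on the right, C4 is the imine carbon.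

Which member has the lower, that is the more negative, reaction energy is said only for differences above 1.0 kcal/mol; the level B3LYP-D3(BJ)/def2-SVP and the gas phase are common to the four reaction energies; the four numbers rest on the structures optimised at B3LYP-D3(BJ)/def2-SVP, on which the harmonic frequencies are computed at the same level; right-hand side less left-hand side, taken between the separate, relaxed molecules of the two sides: that is either member's reaction energy; the zero-point-corrected energy of a molecule is its electronic energy together with what its harmonic vibrations hold at absolute zero.

Taken in electronic energy, the reaction energy is -94.0 kcal/mol in the hydrogen member's case and -95.6 kcal/mol in the methyl member's: the methyl member is lower in reaction energy by 1.6 kcal/mol.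

For the reaction energy in the zero-point-corrected energy the calculation returns -86.9 kcal/mol for the hydrogen member and -88.9 kcal/mol for the methyl member, so that the methyl member lies 2.0 kcal/mol lower.

The difference, the methyl member's reaction energy less the hydrogen member's, is itself a reaction energy: that of a formal exchange, the methyl member's reaction run forwards and the hydrogen member's run backwards.

From electronic energy to the zero-point-corrected energy, +7.1 kcal/mol is the shift of the hydrogen member's reaction energy and +6.7 kcal/mol that of the methyl member's; with its sign, the difference is -1.6 kcal/mol before and -2.0 kcal/mol after the change, 0.4 kcal/mol apart.

From 176 reactions of this class 149 pairs were formed and counted: a reaction energy shifts by 6.2 kcal/mol in the median, a difference by 0.2 kcal/mol (sizes only); eight in ten differences change by 0.5 kcal/mol at most; of 115 pairs with a lower member in electronic energy, that member is still the lower in the zero-point-corrected energy in 112, the other one in none, and the call is too close in 3; this pair is part of that count.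

Looking ahead to the next pair of this class, the difference in electronic energy is kept as the estimate in the zero-point-corrected energy, with 0.5 kcal/mol either way covering eight cases out of ten; of the 115 ranked pairs the ranking survives in 112; the 0.2 kcal/mol of a difference compares with 6.2 kcal/mol for a reaction energy on its own: at least double; whether the harmonic treatment is right in itself, these counts do not say.

This pair: a change of 0.4 kcal/mol in the difference, within the 0.5 kcal/mol that covers eight pairs in ten; in electronic energy as in the zero-point-corrected energy, the lower reaction energy belongs to the methyl member.

How often such an estimate holds was counted on some computed cases of the class; for further cases it may hold less often.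

B3LYP-D3(BJ)/def2-SVP puts the electronic reaction energies too high: on the same geometries ωB97M-V/def2-TZVP gives -100.4 kcal/mol for the hydrogen member and -102.6 kcal/mol for the methyl member.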